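`COC/[CH:4]=[CH:8]/[CH:6]=[CH2:7].FC(F)C[CH:5]=[O:3]`

I start with what is drawn. C4 is one end of the diene, and it carries a methoxymethyl group. C7, the other end, is a bare methylene. C5 is the aldehyde carbon, with a difluoroethyl chain on it, and O3 is its oxygen. Here is the step: `COC/[CH:4]=[CH:8]/[CH:6]=[CH2:7].FC(F)C[CH:5]=[O:3]>>COC[C@H:4]1[CH:8]=[CH:6][CH2:7][C@H:5](CC(F)F)[O:3]1`. As drawn, from left to right, this step is a hetero-Diels-Alder reaction of a diene with a heterodienophile.

Now the bookkeeping. Two new bonds form: C7-C5 and C4-O3. C6-C8 rises to a double bond. C7-C6 drops to a single bond, C8-C4 drops to a single bond, and C5-O3 drops to a single bond. The product ring holds six atoms.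

What do the two groups do? The forecaster reasoned that the methoxymethyl group would be a weak donor through its saturated carbon. The forecaster reasoned that the difluoroethyl chain would pull electron density from the carbonyl and make C5 a somewhat better electrophile. The forecaster expected neither group to bring the strong activation of a catalyst or a conjugated acceptor. The forecaster judged that the barrier should get little help from them.

And the whole step? The forecaster reasoned that three pi bonds would be traded for two sigma bonds and one new carbon-carbon pi bond. It reasoned that one of the lost pi bonds would be a strong carbon-oxygen one. It expected a downhill step, but one that should release less than an all-carbon cycloaddition.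

I fix the convention before any energy. The setting, unless another is named: electronic energy, ωB97M-V/def2-TZVP//B3LYP-D3(BJ)/def2-SVP, the gas phase, with a barrier measured from the separated molecules. The path computed for this step runs through the exo saddle point, though the endo one is lower in energy. I commit to the first number: the calculation arrives at a 22.9 kcal/mol barrier at ωB97M-V/def2-TZVP//B3LYP-D3(BJ)/def2-SVP in the gas phase, in electronic energy, above the separated molecules. For the climb, the blind forecast of 31.0 kcal/mol for the barrier in electronic energy above the separated molecules at ωB97M-V/def2-TZVP//B3LYP-D3(BJ)/def2-SVP in the gas phase was 8.1 kcal/mol too high.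

From where do I count? The two partners can also sit together as a complex. That start gives a 24.8 kcal/mol barrier at ωB97M-V/def2-TZVP//B3LYP-D3(BJ)/def2-SVP in the gas phase, in electronic energy, above the complex of the two partners. How far apart do the two zeros lie on the geometry's own method? Counted from the complex of the two partners the barrier in electronic energy at B3LYP-D3(BJ)/def2-SVP in the gas phase is 4.9 kcal/mol higher than counted from the separated molecules. One caution: in a basis of this size each partner borrows the other's basis functions once the two are close, which lowers the complex and the transition state by a few kcal/mol against the separated molecules (basis-set superposition).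

I keep the structures and change the method. Level after level on the same structures (the saddle point and the minima on both sides, from B3LYP-D3(BJ)/def2-SVP), the barrier in electronic energy above the separated molecules in the gas phase reads 15.2 kcal/mol at B3LYP-D3(BJ)/def2-SVP, 21.2 kcal/mol at B3LYP-D3(BJ)/def2-TZVP, 18.1 kcal/mol at M06-2X/6-31G(d), 19.0 kcal/mol at PBE0-D3(BJ)/def2-TZVP and 22.9 kcal/mol at ωB97M-V/def2-TZVP. I go through the shifts one at a time. With B3LYP-D3(BJ)/def2-SVP as the reference, B3LYP-D3(BJ)/def2-TZVP//B3LYP-D3(BJ)/def2-SVP gives a barrier, counted from the separated molecules, that is 6.0 kcal/mol higher, in electronic energy in the gas phase. Next, with B3LYP-D3(BJ)/def2-SVP as the reference, M06-2X/6-31G(d)//B3LYP-D3(BJ)/def2-SVP gives a barrier, counted from the separated molecules, that is 2.9 kcal/mol higher, in electronic energy in the gas phase. Then, with B3LYP-D3(BJ)/def2-SVP as the reference, PBE0-D3(BJ)/def2-TZVP//B3LYP-D3(BJ)/def2-SVP gives a barrier, counted from the separated molecules, that is 3.8 kcal/mol higher, in electronic energy in the gas phase.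

Last, I put a surrounding medium around the molecules. The barrier, counted from the separated molecules, rises by 1.7 kcal/mol on the way from the gas phase into a conductor-like polarizable continuum model of toluene, at B3LYP-D3(BJ)/def2-SVP, in electronic energy. With a second model, the barrier, counted from the separated molecules, rises by 1.9 kcal/mol on the way from the gas phase into the SMD (solvation model based on density) continuum model of toluene, at B3LYP-D3(BJ)/def2-SVP, in electronic energy. Now I switch media. The barrier, counted from the separated molecules, rises by 3.2 kcal/mol on the way from the gas phase into a conductor-like polarizable continuum model of acetonitrile, at B3LYP-D3(BJ)/def2-SVP, in electronic energy. Once more with a second model, the barrier, counted from the separated molecules, rises by 3.3 kcal/mol on the way from the gas phase into the SMD (solvation model based on density) continuum model of acetonitrile, at B3LYP-D3(BJ)/def2-SVP, in electronic energy.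

Where does the step lead? The path ends at a reaction energy of -22.5 kcal/mol at ωB97M-V/def2-TZVP//B3LYP-D3(BJ)/def2-SVP in the gas phase, in electronic energy, between the minima at the two ends of the path. The reference method has a reaction energy of -19.8 kcal/mol at B3LYP-D3(BJ)/def2-SVP in the gas phase, in electronic energy, between the minima at the two ends of the path. The separate molecules give a reaction energy of -31.2 kcal/mol at ωB97M-V/def2-TZVP//B3LYP-D3(BJ)/def2-SVP in the gas phase, in electronic energy, between the separate, relaxed molecules of the two sides. The blind forecast of -17.0 kcal/mol for the reaction energy in electronic energy between the separate, relaxed molecules of the two sides at ωB97M-V/def2-TZVP//B3LYP-D3(BJ)/def2-SVP in the gas phase was 14.2 kcal/mol too high.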